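`C[C:4]1(C)[C:2](c2cccc(Cl)c2)=[CH:3][CH2:6][S:5]1(=O)=O`

A: Two bonds have to break, C4-S5 and C6-S5, and both belong to the same ring. Here is the step as drawn: `C[C:4]1(C)[C:2](c2cccc(Cl)c2)=[CH:3][CH2:6][S:5]1(=O)=O>>C[C:4](C)=[C:2](c1cccc(Cl)c1)[CH:3]=[CH2:6].O=[S:5]=O`.

B: Walk me round that ring.

A: It has five atoms: S5, C4, C2, C3 and C6. S5 carries two oxygens, each doubly bonded. C2 carries a phenyl ring with one chlorine on it, and C3 carries one hydrogen. The one carbon-carbon double bond of the ring joins C2 and C3.

B: Which carbons does S5 hold, and are they alike?

A: S5 holds C4 and C6, and as drawn they differ. C4 bears two methyl groups, while C6 bears two hydrogens.

B: And on the right-hand side of the arrow?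

A: S5 leaves with its two oxygens as a separate molecule. The carbons C4, C2, C3 and C6 stay joined as an open chain, in that sequence. C4-C2 rises to a double bond, C3-C6 rises to a double bond, and C2-C3 drops to a single bond.

A: The step drawn here, read from left to right, is a cheletropic loss of sulfur dioxide from a 3-sulfolene to a diene.

B: Good. What convention do we use for the numbers along the path?

A: Before we walk the path, the convention is this: unless the sentence names something else, read every energy as electronic energy at B3LYP-D3(BJ)/def2-SVP in the gas phase and every barrier as measured from the minimum at the reactant end of the path. Also, the bond orders are of Wiberg's kind, in the IAO basis.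

B: Then take the two bonds that break, C4-S5 and C6-S5. What lengths and orders do they have at the opening point we look at, and what is the energy there?

A: 3% into the stretch of the path in which the bonds change, the electronic energy at B3LYP-D3(BJ)/def2-SVP in the gas phase stands at 8.6 kcal/mol above the minimum at the reactant end of the path; C4-S5 is 1.93 Å long (bond order 0.65), C6-S5 is 1.88 Å long (0.70).

B: Where does the transition state lie?

A: The transition state lies at 47% of the stretch of the path in which the bonds change.

B: And how high does it stand?

A: The calculation finds a barrier that comes to 21.8 kcal/mol in electronic energy above the minimum at the reactant end of the path at B3LYP-D3(BJ)/def2-SVP in the gas phase. A second energy calculation gives a barrier that comes to 35.3 kcal/mol in electronic energy above the minimum at the reactant end of the path at ωB97M-V/def2-TZVP//B3LYP-D3(BJ)/def2-SVP in the gas phase.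

B: How far have the bond changes come at that transition state?

A: Judged by how far the bond changes have come at the transition state, 57% on average (under 40% early, over 60% late), the transition state is central; the per cent of the stretch says where it lies on the way, which is another measure. The path has a single stage.

B: Now C4-S5 and C6-S5 again, near the close of the stretch. How long are they, and what do their orders come to?

A: 99% into the stretch of the path in which the bonds change, the electronic energy at B3LYP-D3(BJ)/def2-SVP in the gas phase stands at 11.3 kcal/mol above the minimum at the reactant end of the path; C4-S5 is 2.74 Å long (bond order 0.08), C6-S5 is 2.94 Å long (0.04). At 99% of that stretch the path is not yet at its end: the energy there lies 8.6 kcal/mol above the minimum at the product end of the path. The step carries a 2.7 kcal/mol reaction energy in electronic energy between the minima at the two ends of the path at B3LYP-D3(BJ)/def2-SVP in the gas phase. With the geometries unchanged, a better level, ωB97M-V/def2-TZVP, gives this step a reaction energy of +14.6 kcal/mol.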